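`COC(=O)[C@H:3](C(C)C)[C:6](=O)[N:7]=[N+:4]=[N-:1]`

C3-N7 has to form, C3-C6 has to break and N7-N4 has to break in this reaction: `COC(=O)[C@H:3](C(C)C)[C:6](=O)[N:7]=[N+:4]=[N-:1]>>COC(=O)[C@H:3](C(C)C)[N:7]=[C:6]=O.[N:4]#[N:1]`. The step drawn here, read from left to right, is a Curtius rearrangement.

On the left stands one molecule, an acyl azide. C3 carries a hydrogen, a methyl ester group, an isopropyl group and the carbonyl carbon C6. C6 has a double bond to oxygen and a single bond to N7, and N7 begins the azide chain N7, N4, N1, with a formal plus charge on N4 and a formal minus charge on N1. On the right stand two molecules. One is an isocyanate, in which C3 is bonded directly to N7 and a double bond links N7 to C6, with a second double bond from C6 to oxygen. The other is molecular nitrogen, made of N4 and N1, with no formal charges. C3 passes from C6 to N7. C6-N7 rises to a double bond, and N4-N1 rises to a triple bond. C3 is a stereocentre, and the drawing gives it the same arrangement on both sides, with N7 in the place held by C6.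

The comparison is of electronic energies in the gas phase; the geometries come from B3LYP-D3(BJ)/def2-SVP and stay the same at both levels; a reaction energy is the difference between the separate, relaxed molecules of the two sides. The reaction energy of this step is -49.9 kcal/mol at B3LYP/def2-SVP, -46.9 kcal/mol at B3LYP-D3(BJ)/def2-SVP; that is a shift of +3.0 kcal/mol. For this class (224 counted steps), shifts run from +2.4 kcal/mol to +3.8 kcal/mol in eight cases of ten, with a median of +3.2 kcal/mol; this step, one of those counted, lies inside that span. For a further step in this class, its reaction energy at B3LYP/def2-SVP plus 3.2 kcal/mol stands for the one at B3LYP-D3(BJ)/def2-SVP, usually to within 0.8 kcal/mol, as far as that span reaches from the median; the margin tells how well the one level can stand in for the other in this class, not how accurate either is. For this step the rule yields -49.9 kcal/mol plus 3.2 kcal/mol, that is -46.7 kcal/mol; at B3LYP-D3(BJ)/def2-SVP the calculation gives -46.9 kcal/mol, a gap of 0.2 kcal/mol, inside the margin.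

How often such an estimate holds was counted on some computed cases of the class; for further cases it may hold less often.

With the geometries unchanged, a better level, ωB97M-V/def2-TZVP, gives this step a reaction energy of -55.9 kcal/mol.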